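Picture what the forecaster thought on seeing the two structures side by side: to the forecaster this was a shift in which everything would happen around one ring of carbons. Before we follow that thought, look at the drawing yourself. The reactant is `O=[N+]([O-])[C@H:5]([CH2:2][CH:7]=[CH2:3])[CH:6]=[CH2:8]` and the product is `O=[N+]([O-])/[CH:5]=[CH:6]\[CH2:8][CH2:3][CH:7]=[CH2:2]`. Where does the nitro group sit? On C5, the carbon that also carries the vinyl group made of C6 and C8 and the allyl chain that starts at C2. Which bonds must change? C2-C5 breaks. C3-C8 forms between the two methylene ends of the alkenes. C7-C2 rises to a double bond and C5-C6 rises to a double bond. C3-C7 drops to a single bond and C6-C8 drops to a single bond. In the product the nitro group stands on an alkene carbon.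

Now the forecast. The forecaster pictured the six reacting carbons in a chair-like ring, and it reasoned that bonding would be spread over the whole ring with no need for charge separation. From that it expected a barrier of middling height for the unsubstituted skeleton. The forecaster argued that the nitro group on C5 would end up at the terminus of an allyl-like fragment at the saddle point, and it thought such a group there should stabilise the delocalised array. The forecaster also assumed that the conjugated nitroalkene product would make the step release energy. Both effects, it reasoned, should bring the barrier below that of the parent.

What about the geometry? The forecaster reasoned that a conjugating group on the carbon losing its sigma bond should push the two allyl-like pieces further apart on that side. It therefore expected C2-C5 to be the longer of the two partial bonds, while C3-C8 should stay nearer a usual partial-bond length in its view. As for the position of the saddle point, the forecaster judged that both bonds would be roughly midway through their change, and it concluded that the transition state would be central.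

So much for reasoning from the drawing; now follow the calculation, geometry first. The reacting atoms form a ring of six atoms at the transition state, in a chair shape, and the path runs in one stage. How long is the new bond there? The optimised structure has C3-C8 at 2.12 Å at the transition state. On that distance, the forecast of 2.02 Å for C3-C8 came out 0.10 Å too short, which counts as a hit. Turn next to the bond that is being given up, which starts with C2-C5 at 1.55 Å at the reactant end of the path. At the saddle point you find C2-C5 at 2.09 Å at the transition state. The forecast of 2.18 Å for C2-C5 came out 0.09 Å too long, which counts as a hit.

Distances are one way of looking at it; how far have the bonds come electronically? A word on terms: by bond order is meant the Wiberg bond order in the IAO basis, by charge the IAO charge, at B3LYP-D3(BJ)/def2-SVP. The saddle point shows a C3-C8 bond order of 0.43 at the transition state and a C2-C5 bond order of 0.45. In terms of progress, C3-C8 has made 45% of its change in bond order, and C2-C5 has made 54% of its change in bond order. For the pair, the two forming and breaking bonds have made 49% of their change in bond order on average. The four bonds around the rest of the ring can be read the same way: the calculation finds a C7-C2 bond order of 1.43 and a C5-C6 bond order of 1.37, and beside them a C3-C7 bond order of 1.46 and a C6-C8 bond order of 1.48. The structure also carries a synchronicity of 0.90 at the transition state. Regarding where the saddle point lies on the path, the blind forecast that the transition state would be central holds: the transition state is central.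

One question is left: how high is the climb? You need the convention before the number: what follows is electronic energy at ωB97M-V/def2-TZVP on geometries from B3LYP-D3(BJ)/def2-SVP in the gas phase wherever nothing else is named, with each barrier counted from the reactant at its lowest located minimum. Across the whole step the computed result is a reaction energy of 2.8 kcal/mol in electronic energy between the separate, relaxed molecules of the two sides at ωB97M-V/def2-TZVP//B3LYP-D3(BJ)/def2-SVP in the gas phase. For the climb itself, the chair-shaped saddle point corresponds to a barrier in electronic energy above the reactant at its lowest located minimum at ωB97M-V/def2-TZVP//B3LYP-D3(BJ)/def2-SVP in the gas phase that comes to 38.0 kcal/mol. Set against this value, the blind forecast of 29.5 kcal/mol for the barrier in electronic energy above the reactant at its lowest located minimum at ωB97M-V/def2-TZVP//B3LYP-D3(BJ)/def2-SVP in the gas phase came out 8.5 kcal/mol too low.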